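Copy this reaction down, class: `O=C[C:4]([CH:8]=[CH2:3])=[CH2:5].FC[CH:1]=[O:2]>>O=C[C:4]1=[CH:8][CH2:3][C@H:1](CF)[O:2][CH2:5]1`. The forecaster thought the electronics of the two molecules would be mismatched. As drawn, from left to right, this step is a hetero-Diels-Alder reaction of a diene with a heterodienophile. Partner A is `[CH2:3]=[CH:8][C:4](=[CH2:5])C=O`, which bears C3, C4, C5 and C8, and partner B is `[O:2]=[CH:1]CF`, which bears C1 and O2.

What can you read off the drawing? The formyl group stands on C4, C3 ends the vinyl arm, and C5 is the methylene carbon attached to C4. C3-C1 and C5-O2 are the two bonds that form, C1-O2, C3-C8 and C4-C5 drop to single bonds, and C8-C4 rises to a double bond, so the product carries a ring of six atoms.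

What did the forecaster make of that? It reasoned that the formyl group on C4 would draw electron density out of the diene and leave a poor nucleophile. It thought the aldehyde would be an electron-poor partner as well. The fluoromethyl group should make C1 more electrophilic, but the forecaster judged that this help could not make up for the weak diene. The forecaster expected that mismatch to push the barrier up.

And the two new bonds? C3 on the unsubstituted vinyl arm should be the more nucleophilic end, and it should attack C1 first. The forecaster pictured C3-C1 as fairly advanced at the transition state. Lone-pair donation from O2 should trail behind at C5, and the forecaster expected C5-O2 to stay long. The forecaster inferred a central transition state from one bond developed and the other only beginning.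

Now you get to open the calculation and take these questions one at a time. One convention comes first: unless something else is named, barriers are counted from the separated molecules and given in electronic energy, in the gas phase, at ωB97M-V/def2-TZVP//B3LYP-D3(BJ)/def2-SVP. How high is the climb? The calculation gives a barrier that comes to 18.9 kcal/mol above the separated molecules, in electronic energy at ωB97M-V/def2-TZVP//B3LYP-D3(BJ)/def2-SVP in the gas phase. The blind forecast of 27.0 kcal/mol for the barrier in electronic energy above the separated molecules at ωB97M-V/def2-TZVP//B3LYP-D3(BJ)/def2-SVP in the gas phase proved 8.1 kcal/mol too high. And the step as a whole, from one side of the arrow to the other? Computed for it, you have a -33.8 kcal/mol reaction energy between the separate, relaxed molecules of the two sides, in electronic energy at ωB97M-V/def2-TZVP//B3LYP-D3(BJ)/def2-SVP in the gas phase.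

Next, put a ruler on the optimised structure. It has a C3-C1 distance of 2.09 Å at the transition state. The forecast of 2.05 Å for C3-C1 proved 0.04 Å too short, which counts as a hit. The new carbon-oxygen contact comes in with a C5-O2 distance of 1.97 Å. The forecast of 2.45 Å for C5-O2 proved 0.48 Å too long. For scale, the two bonds finish the path with a C3-C1 distance of 1.54 Å at the product end of the path and a C5-O2 distance of 1.42 Å.

What does the path itself look like? The path runs in one stage, and along the path C3-C1 and C5-O2 change together. Before we talk about how far the bonds have come, you need one definition: by bond order is meant the Wiberg bond order in the IAO basis, by charge the IAO charge, at B3LYP-D3(BJ)/def2-SVP. The saddle point shows C3-C1 with a bond order of 0.42 at the transition state and C5-O2 with a bond order of 0.39. Within partner A the same point has C8-C4 with a bond order of 1.33, C3-C8 with a bond order of 1.46 and C4-C5 with a bond order of 1.40. Partner B contributes C1-O2 with a bond order of 1.44. How far along is that, then? C3-C1 has covered 42% of the way to its product bond order, and C5-O2 has covered 40% of the way to its product bond order. The two forming bonds have made 41% of their change in bond order on average. The blind forecast that the transition state would be central holds: this is a central transition state.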